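`c1ccc([N+:2](=[CH2:1])[O-:4])cc1.C[CH:7]=[CH2:5]>>C[C@H:7]1[O:4][N:2](c2ccccc2)[CH2:1][CH2:5]1`

`c1ccc([N+:2](=[CH2:1])[O-:4])cc1.O=[N+]([O-])[CH:7]=[CH2:5]>>O=[N+]([O-])[C@@H:7]1[O:4][N:2](c2ccccc2)[CH2:1][CH2:5]1`

The two reactions shown share their class: either one, taken from left to right as drawn, is a 1,3-dipolar cycloaddition of a nitrone to an alkene.

The methyl member and the nitro member have the same nitrone on the left-hand side: C1, a methylene end, is double-bonded to N2, and N2 bears a phenyl ring and O4, with a formal positive charge on N2 and a formal negative charge on O4. Beside it stands in each case an alkene, with a double bond C5-C7 between the methylene end C5 and the carbon C7. The right-hand side of each reaction holds one molecule, a saturated ring of five atoms that runs O4, N2, C1, C5, C7 and closes back to O4. That side has two bonds that the left-hand side has not: C1-C5 forms and O4-C7 forms. No drawn bond breaks. C1-N2 drops to a single bond, C5-C7 drops to a single bond, and the formal charges on N2 and O4 are gone. The one group changed is the group on C7: a methyl group in the methyl member, a nitro group, joined through its nitrogen, in the nitro member. On the left-hand side it sits on the alkene carbon C7, on the right-hand side on the ring carbon C7: on each side directly on an atom whose bonds change.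

Two reaction energies within 1.0 kcal/mol of each other are too close to call; otherwise the more negative one is named as the lower; reactants and products keep the structures optimised at B3LYP-D3(BJ)/def2-SVP, at whichever level their energy is computed; either member's reaction energy is a difference between the separate, relaxed molecules of the two sides: right-hand side less left-hand side; what is compared throughout is the electronic reaction energy in the gas phase.

At B3LYP-D3(BJ)/def2-SVP, -38.5 kcal/mol is computed as the reaction energy of the methyl member, -39.9 kcal/mol as that of the nitro member; the difference comes to 1.4 kcal/mol, and the lower value belongs to the nitro member.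

Taken at ωB97M-V/def2-TZVP, the reaction energy is -41.0 kcal/mol in the methyl member's case and -41.9 kcal/mol in the nitro member's; the two differ by 0.9 kcal/mol: too close to call.

Run the nitro member's reaction forwards and the methyl member's backwards, on paper: the energy of that exchange is the nitro member's reaction energy less the methyl member's.

The shifts from B3LYP-D3(BJ)/def2-SVP to ωB97M-V/def2-TZVP are -2.5 kcal/mol (the methyl member) and -2.0 kcal/mol (the nitro member); with its sign, the difference is -1.4 kcal/mol before and -0.9 kcal/mol after the change, 0.5 kcal/mol apart.

In this class, where 534 pairs of 643 reactions are counted, the median sizes are 3.7 kcal/mol for the shift of a reaction energy and 0.8 kcal/mol for the change of a difference; in eight pairs out of ten the change stays at 1.6 kcal/mol or less; ranking is possible at B3LYP-D3(BJ)/def2-SVP for 385 pairs: at ωB97M-V/def2-TZVP the ranking comes out the same in 341, opposite in 1, too close to call in 43; the pairs counted for the class include this pair.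

For one more pair from the class, take the difference at ωB97M-V/def2-TZVP to be its value at B3LYP-D3(BJ)/def2-SVP: within 1.6 kcal/mol of that value eight times out of ten; of the 385 ranked pairs the ranking survives in 341; for a single reaction energy the median shift is 3.7 kcal/mol: at least twice a difference's 0.8 kcal/mol; the 1.6 kcal/mol reflects how the differences scatter, not how accurate either level is.

This pair's own difference changes by 0.5 kcal/mol between the two settings, within the rule's 1.6 kcal/mol; the nitro member lies lower at B3LYP-D3(BJ)/def2-SVP, while at ωB97M-V/def2-TZVP no lower member can be named.

How often such an estimate holds was counted on some computed cases of the class; for further cases it may hold less often.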